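Two new bonds have to be made in `O=C1CC[N+:1](=[CH2:5])[N-:8]1.O=C[CH:3]=[CH2:7]>>O=C[C@@H:3]1[N:8]2C(=O)CC[N:1]2[CH2:5][CH2:7]1`: C5-C7 forms and N8-C3 forms. Beside them, C5-N1 drops to a single bond and C7-C3 drops to a single bond. The formyl group stands on C3. In the ring-bearing reactant, the formal positive charge is on N1 and the formal negative charge is on N8.

As drawn, from left to right, this step is a 1,3-dipolar cycloaddition of an azomethine imine to an alkene.

The transition state between the two ends is exo, with the formyl group s-cis to the reacting C7-C3 double bond. What has to be known about it? How high does that saddle point lie? In which kind of energy is the height told, and from which zero? When someone quotes "the barrier", is one number meant, or several?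

Every height needs its terms named, and here the level is ωB97M-V/def2-TZVP//B3LYP-D3(BJ)/def2-SVP in the gas phase, energies are told in electronic energy and a barrier is measured from the separated molecules, save where something else is named. The calculation assigns the saddle point a 5.3 kcal/mol barrier at ωB97M-V/def2-TZVP//B3LYP-D3(BJ)/def2-SVP in the gas phase, in electronic energy, above the separated molecules. Is that the number to quote? It is a bare electronic energy, the opening rung of a ladder of kinds, and each rung has to be checked in turn.

What does zero-point energy do to it? With that term included, the same saddle point carries a 7.2 kcal/mol barrier at ωB97M-V/def2-TZVP//B3LYP-D3(BJ)/def2-SVP in the gas phase, in electronic energy with zero-point energy, above the separated molecules. The next rung is enthalpy, and there the step shows a 6.4 kcal/mol barrier at ωB97M-V/def2-TZVP//B3LYP-D3(BJ)/def2-SVP in the gas phase, in enthalpy, above the separated molecules.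

What of free energy? The saddle point now carries a 20.3 kcal/mol barrier at ωB97M-V/def2-TZVP//B3LYP-D3(BJ)/def2-SVP in the gas phase, in free energy (harmonic, 1 atm), above the separated molecules. Stated as a shift, the barrier, counted from the separated molecules, rises by 15.0 kcal/mol when free energy (harmonic, 1 atm) takes the place of electronic energy at B3LYP-D3(BJ)/def2-SVP in the gas phase. Does the treatment of the low modes move that number? With them handled after Grimme, the calculation has a 20.4 kcal/mol barrier at ωB97M-V/def2-TZVP//B3LYP-D3(BJ)/def2-SVP in the gas phase, in free energy (low modes after Grimme, 1 atm), above the separated molecules.

One term remains to be pinned down. A standard state is the reference concentration at which each dissolved species is counted in a free energy, here a set molarity in place of a set pressure. On that reference, the harmonic treatment brings an 18.4 kcal/mol barrier at ωB97M-V/def2-TZVP//B3LYP-D3(BJ)/def2-SVP in the gas phase, in free energy (harmonic, 1 M), above the separated molecules. The low modes after Grimme, on the same reference, bring an 18.5 kcal/mol barrier at ωB97M-V/def2-TZVP//B3LYP-D3(BJ)/def2-SVP in the gas phase, in free energy (low modes after Grimme, 1 M), above the separated molecules.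

Where does the step lead?

The path has a -30.3 kcal/mol reaction energy at B3LYP-D3(BJ)/def2-SVP in the gas phase, in electronic energy, between the minima at the two ends of the path.

It also has a -35.1 kcal/mol reaction energy at ωB97M-V/def2-TZVP//B3LYP-D3(BJ)/def2-SVP in the gas phase, in electronic energy, between the minima at the two ends of the path.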